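The ring in which the bonds change holds five atoms at the saddle point of `CC(C)/[CH:5]=[S+:2]/[O-:7].CCOC(=O)[C:4]#[CH:8]>>CCOC(=O)[C:4]1=[CH:8][O:7][S:2][C@H:5]1C(C)C`: C5, S2 and O7 from one partner, C4 and C8 from the other. The sulfur partner `CC(C)/[CH:5]=[S+:2]/[O-:7]` brings a chain of three atoms. C5 carries a hydrogen and the isopropyl group and is double-bonded to S2; S2 bears a positive formal charge and is single-bonded to O7, which bears a negative one. The ends of this chain are C5 and O7, and S2 stands between them. The alkyne `[CH:8]#[C:4]C(=O)OCC` brings two atoms joined by a triple bond: C8 is the terminal carbon with its hydrogen, and C4 carries the ethyl ester group. Neither partner contains a ring as drawn. Each end of the chain has an alkyne carbon to reach, and two orientations can be drawn from these structures. The product `CCOC(=O)[C:4]1=[CH:8][O:7][S:2][C@H:5]1C(C)C` is drawn with one of them: C5 is joined to the ester-bearing C4, and O7 to the hydrogen-bearing C8. Its five-membered ring runs C4, C8, O7, S2, C5 and back to C4.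

Setting the two sides of the reaction against each other gives the bookkeeping of the step. C5-C4 is a new bond, and O7-C8 is a new bond. C5-S2 drops to a single bond. C4-C8 drops to a double bond, which stays in the ring with the ester group on C4. S2-O7 is drawn single on both sides, and the formal charges on S2 and O7 are absent from the product as drawn. C5 ends with four single bonds, to its hydrogen, the isopropyl group, S2 and C4, and the product is drawn with one configuration there. No bond within the ester group or the isopropyl group changes as drawn.

Energies are electronic, at B3LYP-D3(BJ)/def2-SVP; the barrier is counted from the complex of the two partners; each number in a solvent rests on single points at the gas-phase geometries and is set against the gas phase; 0.5 kcal/mol or less counts as about the same. For this step the calculation gives a barrier of 14.2 kcal/mol in the gas phase. The conductor-like model lowers the barrier by 0.8 kcal/mol in acetonitrile and lowers it by 0.4 kcal/mol in toluene: the second counts as about the same as in the gas phase. SMD lowers the barrier by 1.2 kcal/mol in acetonitrile and lowers it by 0.4 kcal/mol in toluene: the second counts as about the same as in the gas phase. For each solvent the two continuum models, the conductor-like one and SMD, give barriers within 0.5 kcal/mol of each other. Charges are IAO charges. The labelled atoms are C5, S2 and O7 of the sulfur partner and C4 and C8 of the alkyne: C5-C4 and O7-C8 form, C5-S2 drops to a single bond, C4-C8 drops to a double bond, and S2-O7 is drawn single on both sides. At the transition state the labelled atoms bear 0.41 e less charge, signs aside, than at the reactant end of the path. In every 100 steps computed alike whose labelled atoms bear over 0.10 e less charge, signs aside, at the transition state, acetonitrile in the conductor-like model lowers the barrier in 31, raises it in 34 and leaves it about the same in 35: this step belongs to the 31 with the lower barrier; in SMD acetonitrile lowers this step's barrier. A basis as small as def2-SVP describes oxidised sulfur poorly. This step's gas-phase barrier is better taken from ωB97M-V/def2-TZVP, which on the same geometries gives 21.5 kcal/mol.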